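What barrier does the calculation give for the step `C[C:2](=[O:6])[C:3](c1ccco1)=[C:5]=[O:1].C[C:10]#[CH:4]>>C[c:2]1[o:6][c:10](C)[cH:4][c:5](=[O:1])[c:3]1-c1ccco1`, and what is to be allowed for on a next step of its class?

The step drawn here, read from left to right, is a [4+2] cycloaddition of an alpha-oxoketene with an alkyne to a 4H-pyran-4-one.

Two bonds have to be made, O6-C10 and C5-C4, and none has to be broken outright; the remaining changes are changes of bond order. The ketene holds its reacting atoms in one chain. O1 is double-bonded to C5, C5 is double-bonded to C3, and C3 is singly bonded to C2, which holds O6 as a double-bonded oxygen and carries a methyl group. Beyond the chain, C3 bears a furan ring, joined through the ring carbon next to the furan oxygen. C5 is bonded to C3 and O1 alone. The other molecule is propyne: C10 and C4 share the triple bond, C10 bears a methyl group and C4 a hydrogen. O6, the acetyl oxygen, bonds to C10, the alkyne carbon with the methyl group, and C5, the ketene carbon that holds O1, bonds to C4, the alkyne carbon with the hydrogen. Within the chain, O6-C2 drops to a single bond, C2-C3 rises to a double bond and C3-C5 drops to a single bond. C10-C4 passes from a triple bond to a double bond. New in the product is a ring of six atoms, with O6 as its ring oxygen and O1 as a carbonyl oxygen outside it on C5; C2 and C10, the neighbours of O6, each bear a methyl group, C3 bears the furan ring, and C4 bears its hydrogen.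

On geometries from B3LYP-D3(BJ)/def2-SVP throughout: electronic energies in the gas phase, with barriers from the separated molecules. -6.0 kcal/mol: by so much this step's barrier moves from B3LYP/def2-SVP, 20.1 kcal/mol, to B3LYP-D3(BJ)/def2-SVP, 14.1 kcal/mol. Eight of ten of the 127 steps of its class computed alike show a move between -6.9 kcal/mol and -5.2 kcal/mol, with a median of -6.0 kcal/mol: this step lies inside that span. The barrier at B3LYP/def2-SVP with the class's median added came within 0.9 kcal/mol of the barrier at B3LYP-D3(BJ)/def2-SVP in eight of ten or more of these steps: allow for as much on a next step of the class. For this step too the sum came within the allowance: 14.1 kcal/mol, 0.0 kcal/mol from its barrier at B3LYP-D3(BJ)/def2-SVP; taken as it is, the barrier at B3LYP/def2-SVP misses that at B3LYP-D3(BJ)/def2-SVP by 6.0 kcal/mol; this step is itself among the 127 steps counted.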